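`[Au+:3]<-1(<-[C:2]2N(C)C(C)=C(C)N2C)<-[C:1](c2c([NH2:5])n[nH]c2-c2ccc3ccn(Cc4c(C#N)cccc4)c3c2)#[C:4]1C`

Next to the metal I find C2 and the alkyne carbons C1 and C4. I draw the step: `[Au+:3]<-1(<-[C:2]2N(C)C(C)=C(C)N2C)<-[C:1](c2c([NH2:5])n[nH]c2-c2ccc3ccn(Cc4c(C#N)cccc4)c3c2)#[C:4]1C>>[Au:3](<-[C:2]1N(C)C(=C(C)N1C)C)[C:1]1=[C:4](C)[NH2+:5]c2c1c([nH]n2)-c1cc2c(ccn2Cc2c(cccc2)C#N)cc1`

The ligands on Au3 at the start include a tetramethyl imidazolylidene carbene. C1 carries a pyrazole ring, and C4 carries a methyl group. N5 is an amino group on the pyrazole carbon beside the one holding C1. Further along the pyrazole sits an indole, with a cyanobenzyl group on its nitrogen. In the end drawing, C1, C4, N5 and the pyrazole carbons between them form a five-membered ring. N5 keeps both hydrogens and wears the positive charge, and Au3 stays on C1 and C2. What happens here is the attack of an ortho heteroatom on an aryl alkyne bound to gold. In the drawing C4-N5 forms while Au3-C4 breaks. Both energies and geometries are those of the neural network potential OrbMol v2. The system holds a single positive charge overall, with no counterion.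

The forecaster was given the structures, the type of step, the method and a remark on the start, and no number. The forecaster took the gold as a soft, moderately electrophilic activator, tempered by the strong donation of the carbene. It pictured the alkyne slipped toward C1, with the electron-rich pyrazole drawing the metal there and leaving positive character on C4, which carried a methyl group alone; here it was probably mistaken, since such a ring tends to stabilise positive charge on C1 and send the metal toward C4. It judged N5 a poor nucleophile, its lone pair delocalised into the pyrazole and forced out of conjugation on attack. It saw an awkward endo closure, with the alkyne bent within a small ring and the new five-membered ring fused to another, and it set its barrier on those grounds. With no base present, both hydrogens stayed on a positive N5, the new ring gained no aromaticity, and the forecaster called the step mildly uphill. From that uphill step it inferred a somewhat late transition state, with the bond from N5 to C4 well advanced and the metal sliding fully onto C1.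

I turn to the energies. OrbMol v2 imitates ωB97M-V/def2-TZVPD, and a small network taught at that level on like steps corrected its electronic energies. The electronic energies hold no zero-point energy. Gas-phase electronic energy is meant, measured from the first minimum, save where noted. I read an activation barrier of 18.2 kcal/mol in electronic energy and an activation barrier of 19.8 kcal/mol in free energy (298 K, one atmosphere, low modes treated after Grimme). A single initial conformer lies behind the barrier. The guess for the barrier in electronic energy, 22.0 kcal/mol, turned out 3.8 kcal/mol too high.

Next comes the end of the step. The second minimum sits 5.8 kcal/mol above the first in electronic energy. In free energy at 298 K, the end minus the start is 11.2 kcal/mol. The correction enters the electronic energy only, and the thermal terms are the potential's own. The guess of 6.0 kcal/mol for end minus start in electronic energy lay 0.2 kcal/mol too high.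

Now I look at the atoms around N5 and C4. At the saddle point C4-N5 is 2.25 Å, in the product form 1.55 Å. The guess for C4-N5 at the transition state, 1.88 Å, proved 0.37 Å too short. Then I follow the metal. Au3-C4 is 2.22 Å in the reactant form, 2.85 Å at the saddle point and 3.10 Å in the product form. For Au3-C4 at the saddle the guess came to 2.80 Å, 0.05 Å too short. Au3-C1 is 2.25 Å in the reactant form, 2.08 Å in the transition structure and 2.05 Å in the product form. The angle Au3-C1-C4 reads 114° at the transition state, against 73° in the reactant form and 132° in the product form. The alkyne carbons and the carbene carbon complete my view. C1-C4 moves from 1.23 Å through 1.27 Å at the saddle to 1.34 Å. Au3-C2 is 2.04 Å in the reactant form, 2.04 Å at the saddle point and 2.05 Å in the product form. The angle C2-Au3-C1 is 173° both at the saddle point and in the product form. This is a single step of the cycle, from a complex treated as formed.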